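`C[C:8]#[N+:6][C-:4](CC#N)[CH:1]=[C:7](C)[CH3:3]>>C/[CH:8]=[N:6]/[C:4](CC#N)=[CH:1]\[C:7](C)=[CH2:3]`

`C[C:8]#[N+:6][C-:4](c1ccco1)[CH:1]=[C:7](C)[CH3:3]>>C/[CH:8]=[N:6]/[C:4](c1ccco1)=[CH:1]\[C:7](C)=[CH2:3]`

The pair shown is made of two reactions of a single class: each time, from left to right as drawn, a [1,6] shift of hydrogen from a methyl group, cis to the dipole on the far carbon of the vinyl group, to the nitrile carbon of a C-vinyl nitrile ylide, giving a 2-azatriene.

The cyanomethyl member and the 2-furyl member share one skeleton and one set of bond changes. The left-hand side of each is a nitrile ylide built on the chain C8, N6, C4, C1, C7, with a formal positive charge on N6 and a formal negative charge on C4. C7 carries two methyl groups, and one of them is C3, which holds H3. The right-hand side of each is an azatriene with no formal charges. The H3-C8 bond forms and the H3-C3 bond breaks. C3-C7 rises to a double bond, C1-C4 rises to a double bond, and C7-C1 drops to a single bond. The carbon-nitrogen triple bond of the left-hand side appears as a double bond on the right-hand side. The one group that is changed stands on C4. In the cyanomethyl member it is a cyanomethyl group, joined through its methylene carbon. In the 2-furyl member it is a five-membered ring with one oxygen, joined through the ring carbon next to that oxygen. On both sides the group sits directly on C4, an atom of C1-C4. Along the chain, C4 lies two bonds from C8 and three bonds from C3.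

Right-hand side less left-hand side, taken between the reactant and the product, each at its lowest located minimum: that is either member's reaction energy; a difference of 1.0 kcal/mol or less is too close to call; above that, the lower reaction energy is the more negative or less positive one; neither the kind of energy nor the medium changes: each number is an electronic reaction energy in the gas phase; structures are not part of the comparison: reactants and products are those optimised at B3LYP-D3(BJ)/def2-SVP for both levels.

The reaction energies at B3LYP-D3(BJ)/def2-SVP are -22.4 kcal/mol (the cyanomethyl member) and -20.5 kcal/mol (the 2-furyl member); the two differ by 1.9 kcal/mol, with the cyanomethyl member the lower.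

At B3LYP-D3(BJ)/def2-TZVP the cyanomethyl member shows a reaction energy of -24.0 kcal/mol, the 2-furyl member one of -21.5 kcal/mol: a difference of 2.5 kcal/mol, and the cyanomethyl member lies lower.

The 2-furyl member's reaction energy less the cyanomethyl member's equals the energy of an exchange on paper, in which the 2-furyl member's reaction runs forwards and the cyanomethyl member's backwards.

The cyanomethyl member's reaction energy shifts by -1.6 kcal/mol between B3LYP-D3(BJ)/def2-SVP and B3LYP-D3(BJ)/def2-TZVP; the 2-furyl member's shifts by -1.0 kcal/mol; with its sign, the difference is +1.9 kcal/mol before and +2.5 kcal/mol after the change, 0.6 kcal/mol apart.

For this class the count runs over 123 pairs, which draw on 113 reactions: a pair's difference changes by a median of 0.4 kcal/mol, against 0.7 kcal/mol for a reaction energy alone, both as sizes; in eight pairs out of ten the change is 0.7 kcal/mol or less; a lower member is named at B3LYP-D3(BJ)/def2-SVP in 88 pairs; at B3LYP-D3(BJ)/def2-TZVP that member stays lower in 77, gives way in none, and the call is too close in 11; the pairs counted for the class include this pair.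

In the case of one more pair from this class, no correction is applied: the difference at B3LYP-D3(BJ)/def2-SVP is taken over at B3LYP-D3(BJ)/def2-TZVP, and eight times out of ten that misses by 0.7 kcal/mol or less; the lower member stays the lower in 77 of 88 pairs that can be ranked; single reaction energies are shifted more, but less than twice as much: 0.7 kcal/mol against 0.4 kcal/mol in the median; the counts compare one setting with the other and give no verdict on either level.

This pair's own difference changes by 0.6 kcal/mol between the two settings, within the rule's 0.7 kcal/mol; at B3LYP-D3(BJ)/def2-SVP as at B3LYP-D3(BJ)/def2-TZVP, the lower reaction energy belongs to the cyanomethyl member.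

How often such an estimate holds was counted on some computed cases of the class; for further cases it may hold less often.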